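`Fc1cc2[c:10]([C:2](=[O:7])[O-:5])[n:6][o:8][c:1]2cc1C1CCC1`

C2-C10 and N6-O8 are the two bonds that have to break in `Fc1cc2[c:10]([C:2](=[O:7])[O-:5])[n:6][o:8][c:1]2cc1C1CCC1>>[O:7]=[C:2]=[O:5].Fc1cc([C:10]#[N:6])[c:1]([O-:8])cc1C1CCC1`. Along the way O5-C2 rises to a double bond, and C10-N6 rises to the triple bond of the cyano group. The step drawn here, read from left to right, is a Kemp decarboxylation, in which a 1,2-benzisoxazole-3-carboxylate loses carbon dioxide as the N-O bond breaks, drawn as one step.

The reactant has a five-membered ring fused to a benzene ring. Its negative charge stands on O5 of the carboxylate group, which sits on C10. The benzene ring bears a fluorine para to C1, with a cyclobutyl group on the neighbouring carbon. Neither group sits on an atom of a bond that breaks. In the product as drawn, the negative charge stands on O8, which stays on C1.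

How far apart have the atoms of the two breaking bonds moved at the saddle point? The optimised reactant has C2-C10 at 1.53 Å at the reactant end of the path and N6-O8 at 1.40 Å. The optimised saddle point has 1.81 Å for C2-C10 and 2.12 Å for N6-O8 at the transition state.

Do the two bonds go in a single stage, and which of them moves first? Here bond orders are Wiberg bond orders in the IAO basis and charges are IAO charges, at B3LYP-D3(BJ)/ma-def2-SVP (with p functions on hydrogen). Along the path the bonds change in one stage, and along the path N6-O8 changes before C2-C10.

How far has each bond come at the transition state? N6-O8 has made 67% of its change in bond order at the transition state, while C2-C10 has made 46% of its change in bond order. Where does that place the saddle point between the two ends? The two breaking bonds have made 57% of their change in bond order on average, and the transition state is central.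

What of the neighbouring bonds that end up multiple? The same structure shows a bond order of 2.14 for C10-N6 at the transition state, beside a bond order of 1.67 for O5-C2 and a bond order of 1.67 for O7-C2.

Where is the negative charge heading as the ring opens? The calculation places -0.21 e on O8 at the reactant end of the path and -0.53 e on O8 at the transition state.

Does the motion across the saddle point involve both breaking bonds? The structure has a single imaginary frequency of 410i cm-1, and N6-O8 makes up 51% of the stretching of the two breaking bonds in the imaginary mode.

How high is the climb, and where does the step end? For the energies, the level is ωB97M-V/def2-TZVP//B3LYP-D3(BJ)/ma-def2-SVP (with p functions on hydrogen) in a conductor-like polarizable continuum model of acetonitrile, the energies are given in free energy (low modes after Grimme, 1 M) and a barrier is counted from the minimum at the reactant end of the path, unless something else is named; the geometries were optimised in that medium too. The calculation gives a 26.9 kcal/mol barrier in free energy (low modes after Grimme, 1 M) above the minimum at the reactant end of the path at ωB97M-V/def2-TZVP//B3LYP-D3(BJ)/ma-def2-SVP (with p functions on hydrogen) in a conductor-like polarizable continuum model of acetonitrile. The computed step closes with a -27.5 kcal/mol reaction energy in free energy (low modes after Grimme, 1 M) between the minima at the two ends of the path at ωB97M-V/def2-TZVP//B3LYP-D3(BJ)/ma-def2-SVP (with p functions on hydrogen) in a conductor-like polarizable continuum model of acetonitrile.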